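What does one group on the alkene do to a ring closure when it sits on an atom that gains a bond? The methyl member is drawn as `CC(C)(C)/[CH:6]=[N+:1](/C)[O-:7].C[CH:3]=[CH2:5]>>CC(C)(C)[C@@H:6]1[N:1](C)[O:7][CH2:5][C@H:3]1C`, and the nitro member as `CC(C)(C)/[CH:6]=[N+:1](/C)[O-:7].O=[N+]([O-])[CH:3]=[CH2:5]>>CC(C)(C)[C@H:6]1[N:1](C)[O:7][CH2:5][C@@H:3]1[N+](=O)[O-]`. Read the two drawings side by side. In each, C6-C3 and O7-C5 form, and a ring of five atoms closes through C6, N1, O7, C5 and C3. C3 carries the methyl group in one member and the nitro group in the other, and the rest of the two drawings is alike. The changed group thus sits on an atom that gains a bond, and C5, the other alkene carbon, stands next to it.

Two things have to be known: how high each barrier is, and what each new bond is doing when the barrier is reached. For energies, unless something else is named, an energy here is an electronic energy at ωB97M-V/def2-TZVP on geometries from B3LYP-D3(BJ)/def2-SVP in the gas phase and a barrier is counted from the separated molecules. What does the change of group do to the barrier? In the calculation, from the methyl member to the nitro member the barrier in electronic energy above the separated molecules at ωB97M-V/def2-TZVP//B3LYP-D3(BJ)/def2-SVP in the gas phase goes down by 12.2 kcal/mol, from 19.0 kcal/mol to 6.8 kcal/mol.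

Now the transition states, where a claim about the bonds needs a measure. Bond orders are Wiberg bond orders in the IAO basis, at B3LYP-D3(BJ)/def2-SVP. Start at the atom that carries the changed group: the share of its change in bond order that C6-C3 has made at the transition state of the nitro member, 31%, is smaller than that at the transition state of the methyl member, 41%. Then the other new bond: the share of its change in bond order that O7-C5 has made at the transition state of the nitro member, 47%, is larger than that at the transition state of the methyl member, 36%. Has each bond moved on its own, or has the whole reaction shifted along its path? Here the mean share of their change in bond order that the two forming bonds have made at the transition state of the methyl member, 38%, and that at the transition state of the nitro member, 39%, are about the same, and the transition state is early in both members. How evenly do the two bonds change? For the optimised structures, the synchronicity at the transition state of the nitro member, 0.80, is smaller than that at the transition state of the methyl member, 0.93.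

A sceptic also wants to see where each path ends. At the far end, the reaction energy in electronic energy between the separate, relaxed molecules of the two sides at ωB97M-V/def2-TZVP//B3LYP-D3(BJ)/def2-SVP in the gas phase for the methyl member, -32.2 kcal/mol, is higher than that for the nitro member, -35.3 kcal/mol. And does the gap between the barriers hang on the method used for the energies? For comparison, the barrier in electronic energy above the separated molecules at B3LYP-D3(BJ)/def2-SVP in the gas phase for the methyl member, 13.9 kcal/mol, is higher than that for the nitro member, 1.5 kcal/mol.

One question remains. Does the barrier go along with the share that O7-C5 has made at the transition state?

In this pair the lower barrier in electronic energy above the separated molecules at ωB97M-V/def2-TZVP//B3LYP-D3(BJ)/def2-SVP in the gas phase goes with the larger share of its change in bond order that O7-C5 has made at the transition state.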